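Structures first: `O=c1c2cc(c(N3C[C@H]4CCCN([C@H]4C3)[C@H](Cn3[cH:2][c:1]([N+]([O-])=O)nc3Cl)O)c(c2n(cc1C(O)=O)C1CC1)OC)F.[CH3:4]>>[CH3:4][C@@H:2]1[C:1](N=C(N1C[C@@H](N1[C@H]2CN(c3c(cc4c(=O)c(C(O)=O)cn(C5CC5)c4c3OC)F)C[C@H]2CCC1)O)Cl)[N+](=O)[O-]`. C2 carries only a hydrogen and is bonded to the ring nitrogen that bears the side chain. Its other ring neighbour is C1, which carries the nitro group. A chlorine sits on the ring carbon between the two ring nitrogens. C4 is the carbon of the methyl radical. The change drawn is an addition of a small carbon radical to a carbon of a five-membered aromatic ring. C2-C4 forms and C2-C1 becomes single. In the product as drawn, C2 bears the hydrogen and the methyl group, and C1 bears the nitro group and the unpaired electron.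

From the structures one would expect the new radical at C1 to be well stabilised by the nitro group. The forecaster reasoned that this ring would pay a smaller penalty than a benzene ring for losing its ring stabilisation. A mildly nucleophilic methyl radical meeting an electron-poor ring should also lower the barrier slightly. The forecaster expected a barrier at the lower end for methyl additions. The forecaster reasoned that the step should be clearly exothermic and that the transition state should be early, with the forming bond long.

Now the geometry of the saddle point. The optimised structure shows C2-C4 at 2.28 Å at the saddle. The guess of 2.31 Å for C2-C4 was 0.03 Å too long. Next, the ring bond: the optimised structures have C2-C1 at 1.36 Å at the reactant end, a C2-C1 distance of 1.39 Å at the saddle point and a C2-C1 distance of 1.50 Å at the path's product end. The new bond in the product comes out as a C2-C4 distance of 1.53 Å at the path's end.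

On to the energies. OrbMol v2 (a neural network potential) produced geometries and energies. Barriers count from the isolated molecules, as gas-phase electronic energy. The climb to the saddle point comes out as a barrier of 4.3 kcal/mol. The blind forecast of 5.0 kcal/mol for the barrier came out 0.7 kcal/mol too high. For the step as a whole, the computation finds a reaction energy of -31.0 kcal/mol, between the separate, relaxed molecules of the two sides. The barrier comes from a single initial conformer. The potential imitates ωB97M-V with def2-TZVPD. To agree with DFT on similar steps, the energy of the separated reactants was raised by four tenths of a kcal/mol.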